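In `CC[N+:8](=[CH2:1])[O-:9].C[C:6]#[C:7]Br>>CC[N:8]1[CH2:1][C:7](Br)=[C:6](C)[O:9]1`, an ethyl group sits on N8, a methyl group on C6 and a bromine atom on C7, while C1 carries hydrogens alone.

The step drawn here, read from left to right, is a 1,3-dipolar cycloaddition of a nitrone to an alkyne.

What does the nitrone bring to the step? The structure `CC[N+:8](=[CH2:1])[O-:9]` holds a chain of three reacting atoms: C1, N8 and O9. C1 is a methylene end, joined to N8 by a double bond. N8 bears the ethyl group and a formal positive charge. O9 is bonded to N8 alone and bears a formal negative charge.

What does the alkyne bring? The structure `C[C:6]#[C:7]Br` holds two reacting atoms, C6 and C7, joined by a triple bond. C6 bears the methyl group and C7 the bromine atom. Neither of these two carbons bears a hydrogen.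

Which bonds change between these atoms? Two bonds form. C1-C7 joins the methylene end of the nitrone to the bromine-bearing carbon of the alkyne, and O9-C6 joins the oxygen to the methyl-bearing carbon. C1-N8 drops to a single bond, and C7-C6 drops to a double bond. N8-O9 is drawn as a single bond on both sides of the arrow.

What shape do the reacting atoms take at the saddle point? There they form a ring of five atoms.

What is new in the product `CC[N:8]1[CH2:1][C:7](Br)=[C:6](C)[O:9]1`? It is a ring of five atoms, closed by the new bonds C1-C7 and O9-C6, and its one double bond joins C6 and C7. N8 and O9 carry no formal charge. C1 is now a ring methylene group bonded to N8 and C7, and O9 links N8 to C6.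

Counted from the separated molecules; in this class two molecules meet at the saddle point; all at B3LYP-D3(BJ)/def2-SVP, geometries and harmonic frequencies too, as ideal gases at 298.15 K and 1 atm each. The Gibbs free energy of activation is the electronic barrier plus the changes in zero-point energy and thermal enthalpy, plus the entropy term, which is minus the temperature times the change in entropy. In electronic energy 7.2 kcal/mol, in free energy 19.7 kcal/mol: this reaction's correction comes to +12.5 kcal/mol. By itself the entropy term is +11.8 kcal/mol: two molecules that moved freely are one unit at the saddle point, and that motion is now vibration.

In the 201 reactions counted for this class the median correction is +13.1 kcal/mol, four in five from +12.0 kcal/mol to +14.2 kcal/mol; here it lies inside that range. Among these reactions a correction of +13.1 kcal/mol brought the electronic barrier to the one in free energy, within a margin of 1.1 kcal/mol, in at least four cases in five. For this reaction the sum is 20.3 kcal/mol, the computed barrier 19.7 kcal/mol: a gap of 0.6 kcal/mol, inside the margin.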